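`F[C:9]([CH:1]=[CH2:8])=[CH2:4].CC(C)C(=O)[CH:7]=[CH2:5]`

The ring of reacting atoms at the saddle point has six members: C4, C9, C1, C8, C5 and C7. I write the step out as drawn: `F[C:9]([CH:1]=[CH2:8])=[CH2:4].CC(C)C(=O)[CH:7]=[CH2:5]>>CC(C)C(=O)[C@@H:7]1[CH2:4][C:9](F)=[CH:1][CH2:8][CH2:5]1`. I read the left side first. C4, C9, C1 and C8 form a chain of four carbons, with fluorine on C9. C5 and C7 are the double bond of the second molecule, and C7 carries the carbonyl group. Two bonds form: C8-C5 and C4-C7. C1-C9 rises to a double bond. C8-C1, C9-C4 and C5-C7 each drop to a single bond. The product is a six-membered ring that keeps fluorine on C9. The step drawn here, read from left to right, is a Diels-Alder reaction. The saddle point is exo, with the carbonyl group s-cis to the C5-C7 double bond.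

I take the saddle point and the minima on both sides as optimised at B3LYP-D3(BJ)/def2-SVP. Every other level is a single point on those geometries. How high is the barrier at each level? What reaction energy does each give? How far does each barrier stand from the one at the geometry's own level? Energies are given in electronic energy at B3LYP-D3(BJ)/def2-SVP in the gas phase and a barrier is counted from the separated molecules, unless something else is named.

I start where the geometries were made: the two molecules face a 10.5 kcal/mol barrier above the separated molecules, in electronic energy at B3LYP-D3(BJ)/def2-SVP in the gas phase. Now the first single point: the same saddle point carries an 18.8 kcal/mol barrier above the separated molecules, in electronic energy at B3LYP/6-31G(d)//B3LYP-D3(BJ)/def2-SVP in the gas phase. I change level again, and the calculation has a 13.5 kcal/mol barrier above the separated molecules, in electronic energy at B3LYP-D3(BJ)/def2-TZVP//B3LYP-D3(BJ)/def2-SVP in the gas phase. Then comes another single point, and the saddle point shows an 8.6 kcal/mol barrier above the separated molecules, in electronic energy at PBE0-D3(BJ)/def2-SVP//B3LYP-D3(BJ)/def2-SVP in the gas phase. The two molecules meet a 14.7 kcal/mol barrier above the separated molecules, in electronic energy at M06-2X/6-311+G(d,p)//B3LYP-D3(BJ)/def2-SVP in the gas phase in the next one. The final level assigns this saddle point a 17.3 kcal/mol barrier above the separated molecules, in electronic energy at ωB97M-V/def2-TZVP//B3LYP-D3(BJ)/def2-SVP in the gas phase.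

Now the two sides of the step. I start again with the optimised minima, and the calculation finds a reaction energy that comes to -46.2 kcal/mol between the separate, relaxed molecules of the two sides, in electronic energy at B3LYP-D3(BJ)/def2-SVP in the gas phase. The first single point returns a reaction energy that comes to -38.9 kcal/mol between the separate, relaxed molecules of the two sides, in electronic energy at B3LYP/6-31G(d)//B3LYP-D3(BJ)/def2-SVP in the gas phase. The next one has a reaction energy that comes to -39.3 kcal/mol between the separate, relaxed molecules of the two sides, in electronic energy at B3LYP-D3(BJ)/def2-TZVP//B3LYP-D3(BJ)/def2-SVP in the gas phase. Then I note a reaction energy that comes to -56.7 kcal/mol between the separate, relaxed molecules of the two sides, in electronic energy at PBE0-D3(BJ)/def2-SVP//B3LYP-D3(BJ)/def2-SVP in the gas phase. Another level brings a reaction energy that comes to -47.2 kcal/mol between the separate, relaxed molecules of the two sides, in electronic energy at M06-2X/6-311+G(d,p)//B3LYP-D3(BJ)/def2-SVP in the gas phase. The final one leaves a reaction energy that comes to -47.3 kcal/mol between the separate, relaxed molecules of the two sides, in electronic energy at ωB97M-V/def2-TZVP//B3LYP-D3(BJ)/def2-SVP in the gas phase.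

Back to the barriers, in the same order of levels. What is the shift at each one? First, set against B3LYP-D3(BJ)/def2-SVP, B3LYP/6-31G(d)//B3LYP-D3(BJ)/def2-SVP raises the barrier, counted from the separated molecules, by 8.3 kcal/mol; both barriers are in electronic energy in the gas phase. Next, set against B3LYP-D3(BJ)/def2-SVP, B3LYP-D3(BJ)/def2-TZVP//B3LYP-D3(BJ)/def2-SVP raises the barrier, counted from the separated molecules, by 3.0 kcal/mol; both barriers are in electronic energy in the gas phase. For the level after that, set against B3LYP-D3(BJ)/def2-SVP, PBE0-D3(BJ)/def2-SVP//B3LYP-D3(BJ)/def2-SVP lowers the barrier, counted from the separated molecules, by 1.9 kcal/mol; both barriers are in electronic energy in the gas phase. Then, set against B3LYP-D3(BJ)/def2-SVP, M06-2X/6-311+G(d,p)//B3LYP-D3(BJ)/def2-SVP raises the barrier, counted from the separated molecules, by 4.2 kcal/mol; both barriers are in electronic energy in the gas phase. Finally, set against B3LYP-D3(BJ)/def2-SVP, ωB97M-V/def2-TZVP//B3LYP-D3(BJ)/def2-SVP raises the barrier, counted from the separated molecules, by 6.8 kcal/mol; both barriers are in electronic energy in the gas phase.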